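`N#CC[N:1]=[N+:9]=[N-:2].CCOC(=O)C[C:7]#[CH:6]>>CCOC(=O)C[c:7]1[n:2][n:9][n:1](CC#N)[cH:6]1`

`N#CC[N:1]=[N+:9]=[N-:2].COc1ccc(C[C:7]#[CH:6])cc1>>COc1ccc(C[c:7]2[n:2][n:9][n:1](CC#N)[cH:6]2)cc1`

The two reactions shown share their class: either one, taken from left to right as drawn, is a 1,3-dipolar cycloaddition of an azide to an alkyne.

The ethoxycarbonyl member and the 4-methoxyphenyl member have the same azide on the left-hand side: a chain of three nitrogens, N1, N9 and N2, with a methylene group on N1 that bears a cyano group. N9 is drawn with a positive charge and N2, the end of the chain, with a negative one. Beside the azide stands a terminal alkyne in each member, with a hydrogen on C6 and a methylene group on C7. The right-hand side of each member holds one molecule, with a five-membered ring of three nitrogens and two carbons: N1, N9, N2, C7 and C6. Two bonds are new: N1-C6 and N2-C7 form, and they close the ring. Gone are the triple bond between C6 and C7 and the two formal charges of the azide; every pair of atoms bonded on the left-hand side is still bonded on the right-hand side.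

The one group changed hangs on the methylene carbon at C7. In the ethoxycarbonyl member that carbon carries an ethyl ester, joined through its carbonyl carbon. In the 4-methoxyphenyl member it carries a benzene ring with a methoxy group para to the methylene. On each side the changed group stands one methylene away from C7: an alkyne carbon on the left-hand side, a ring carbon on the right-hand side.

One definition serves both members: right-hand side less left-hand side, taken between the separate, relaxed molecules of the two sides; structures are not part of the comparison: reactants and products are those optimised at B3LYP-D3(BJ)/def2-SVP for both levels; a difference of 1.0 kcal/mol or less is too close to call; above that, the lower reaction energy is the more negative or less positive one; the reaction energies compared are electronic ones, for the gas phase.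

The ethoxycarbonyl member has a reaction energy of -77.5 kcal/mol at B3LYP-D3(BJ)/def2-SVP, the 4-methoxyphenyl member one of -75.7 kcal/mol, so that the ethoxycarbonyl member lies 1.8 kcal/mol lower.

Taken at B3LYP-D3(BJ)/def2-TZVP, the reaction energy is -69.1 kcal/mol in the ethoxycarbonyl member's case and -67.9 kcal/mol in the 4-methoxyphenyl member's: the ethoxycarbonyl member is lower in reaction energy by 1.2 kcal/mol.

Run the 4-methoxyphenyl member's reaction forwards and the ethoxycarbonyl member's backwards, on paper: the energy of that exchange is the 4-methoxyphenyl member's reaction energy less the ethoxycarbonyl member's.

The step from B3LYP-D3(BJ)/def2-SVP to B3LYP-D3(BJ)/def2-TZVP changes the reaction energy of the ethoxycarbonyl member by +8.4 kcal/mol and that of the 4-methoxyphenyl member by +7.8 kcal/mol; the difference was +1.8 kcal/mol and becomes +1.2 kcal/mol: a change of 0.6 kcal/mol.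

The count for this class covers 697 pairs built from 504 reactions: by size, reaction energies shift by 8.3 kcal/mol in the median and differences change by 0.5 kcal/mol; eight in ten differences change by no more than 0.9 kcal/mol; of 438 pairs with a lower member at B3LYP-D3(BJ)/def2-SVP, that member is still the lower at B3LYP-D3(BJ)/def2-TZVP in 390, the other one in none, and the call is too close in 48; this pair was itself counted for the class.

If a further pair from the class is to be judged, the difference at B3LYP-D3(BJ)/def2-SVP is kept as the estimate at B3LYP-D3(BJ)/def2-TZVP, with 0.9 kcal/mol either way covering eight cases out of ten; the ranking is kept in 390 of 438 ranked pairs; one reaction energy alone shifts by 8.3 kcal/mol in the median, at least double the 0.5 kcal/mol of a difference; what is measured is the change of level, not the error of either level.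

Held against that rule, this pair's difference changes by 0.6 kcal/mol, within the rule's 0.9 kcal/mol; and the ethoxycarbonyl member keeps the lower reaction energy from B3LYP-D3(BJ)/def2-SVP to B3LYP-D3(BJ)/def2-TZVP.

How often such an estimate holds was counted on some computed cases of the class; for further cases it may hold less often.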